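`c1cc(-c2ccoc2)[n:9][c:7]([N:2]=[N+:8]=[N-:6])c1>>c1cc(-c2ccoc2)[n:9]2[n:6][n:8][n:2][c:7]2c1`

`O=C(c1ccc[c:7]([N:2]=[N+:8]=[N-:6])[n:9]1)C(F)(F)F>>O=C(c1ccc[c:7]2[n:2][n:8][n:6][n:9]12)C(F)(F)F`

Each of the two reactions drawn here, read from left to right, is an azide-tetrazole ring closure.

The 3-furyl member and the trifluoroacetyl member share one reacting core. Each starts from a pyridine ring of five carbons and the ring nitrogen N9, with an azide chain on C7, a ring carbon bonded to N9. The chain runs from N2, which is bonded to C7, through N8 to the terminal N6; as drawn, N8 carries a positive formal charge and N6 a negative one. In both reactions one new bond forms, N9-N6, between the ring nitrogen and the end of the chain, and no bond breaks as drawn. N2, N8 and N6 stay joined in a row, and C7-N2, a single bond in the drawing of the reactant, gains double-bond character.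

The one change lies in the group on the second ring carbon bonded to N9. In the 3-furyl member that carbon bears a furan ring of four carbons and one oxygen; in the trifluoroacetyl member it bears a carbonyl carbon that carries a trifluoromethyl group. Either group sits next to N9, an atom that gains a bond, and on no reacting atom itself. The products are fused tetrazoles: a five-membered ring of C7, N2, N8, N6 and N9 shares N9 and C7 with the six-membered ring, the group stays in its place, and the formal charges of the chain are gone.

A barrier means, for both members, the height above the reactant at its lowest located minimum; the numbers compared are electronic energies at B3LYP-D3(BJ)/def2-SVP; a gap is called only where it is larger than 1.0 kcal/mol; the geometries come from the gas phase for both media. In the gas phase one finds a barrier of 19.6 kcal/mol for the 3-furyl member and of 23.8 kcal/mol for the trifluoroacetyl member, a gap of 4.2 kcal/mol with the 3-furyl member as the lower. The 3-furyl member comes to a barrier of 18.7 kcal/mol in a conductor-like polarizable continuum model of acetonitrile, the trifluoroacetyl member to one of 22.4 kcal/mol; between the two lies a gap of 3.7 kcal/mol, the 3-furyl member being the lower. Set against the gas phase, the conductor-like model of acetonitrile moves the 3-furyl member's barrier by -0.9 kcal/mol and the trifluoroacetyl member's by -1.4 kcal/mol; with its sign, as the trifluoroacetyl member's barrier less the 3-furyl member's, the gap reads +4.2 kcal/mol and then +3.7 kcal/mol: a move of 0.5 kcal/mol. Over 442 counted pairs, made of 386 reactions of this class, a barrier's move has a median size of 1.0 kcal/mol, a gap's move one of 0.3 kcal/mol, and eight of ten gaps move by no more than 0.5 kcal/mol; 85 of the pairs have a gap that is called in the gas phase: in the conductor-like model of acetonitrile the order is kept in 62 of these, turned round in none and too close to call in 23; the count takes in this pair too. Turning to a further pair of the class, the gap in the conductor-like model of acetonitrile is estimated as the gap in the gas phase, plus or minus 0.5 kcal/mol in eight cases of ten; a barrier by itself moves by 1.0 kcal/mol in the median, at least twice as far as a gap (0.3 kcal/mol); the 0.5 kcal/mol comes from the spread of the gaps' moves and says nothing of the error of the continuum model. For this pair the gap's move is 0.5 kcal/mol: within the 0.5 kcal/mol that covers eight cases of ten; the pair's order holds: the 3-furyl member has the lower barrier in the gas phase and in the conductor-like model of acetonitrile.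

How often such an estimate holds was counted on some computed cases of the class; for further cases it may hold less often.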